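`C[C:6](C)=[S+:4][O-:2].CC[C:9]#[C:5]C(=O)OC`

Two methyl groups sit on C6, an ethyl group sits on C9, and the methyl ester group sits on C5: `C[C:6](C)=[S+:4][O-:2].CC[C:9]#[C:5]C(=O)OC>>CC[C:9]1=[C:5](C(=O)OC)[O:2][S:4][C:6]1(C)C`. The step drawn here, read from left to right, is a 1,3-dipolar cycloaddition of a sulfine (a thiocarbonyl oxide) to an alkyne.

The sulfine `C[C:6](C)=[S+:4][O-:2]` holds a three-atom chain: C6 is joined by a double bond to S4, and S4 is joined by a single bond to O2. S4 carries a formal positive charge and O2 a formal negative charge. C6 bears no hydrogen, only its two methyl groups. The partner `CC[C:9]#[C:5]C(=O)OC` is an open-chain alkyne with a triple bond between C9 and C5, and neither of these two carbons bears a hydrogen. C5 is bonded directly to the carbonyl carbon of the ester group, whose other oxygen bears a methyl group. C9 is bonded to the methylene end of the ethyl group.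

The two ends of the three-atom chain are C6 and O2, and these are the atoms that meet the alkyne. C6 bonds to C9 and O2 bonds to C5, so two bonds form: C6-C9 and O2-C5. C6-S4 drops to a single bond, and C9-C5 drops to a double bond. The product `CC[C:9]1=[C:5](C(=O)OC)[O:2][S:4][C:6]1(C)C` has a new five-membered ring in which O2 and S4 stand next to each other. C5 now bears O2 and the ester group, C9 bears C6 and the ethyl group, and C6 bears S4, C9 and its two methyl groups. Neither S4 nor O2 carries a formal charge.

Counted from the separated molecules: electronic energies, gas phase, geometries from B3LYP-D3(BJ)/def2-SVP throughout. Between M06-2X/def2-TZVP and ωB97M-V/def2-TZVP this step's barrier moves by -1.2 kcal/mol: from 24.9 kcal/mol to 23.7 kcal/mol. The 511 steps of its class computed alike show -0.5 kcal/mol in the median for that change, eight of ten between -1.1 kcal/mol and +0.2 kcal/mol: this step lies under the lower end of that span. Between M06-2X/def2-TZVP and ωB97M-V/def2-TZVP the class's median move is small, -0.5 kcal/mol: on a next step of this class computed alike it is the allowance that counts: 0.7 kcal/mol around the barrier at M06-2X/def2-TZVP with the median added, as in eight of ten or more of these steps. For this step too the sum came within the allowance: 24.4 kcal/mol, 0.7 kcal/mol from its barrier at ωB97M-V/def2-TZVP.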